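`c1ccc([C:2]#[N+:9][S-:8])cc1.C[C:7](c1ncco1)=[CH2:3]`

Two new bonds have to be made, C2-C3 and S8-C7, in the reaction `c1ccc([C:2]#[N+:9][S-:8])cc1.C[C:7](c1ncco1)=[CH2:3]>>C[C@:7]1(c2ncco2)[S:8][N:9]=[C:2](c2ccccc2)[CH2:3]1`. C3-C7 drops to a single bond, and C2-N9 goes from the triple bond drawn on the left to the double bond drawn on the right. C3 is the methylene end of the alkene, C7 carries the methyl group and the oxazole ring, C2 carries the phenyl ring, and N9 stands between C2 and S8. The product holds a new five-membered ring of one sulfur, one nitrogen and three carbon atoms. The step drawn here, read from left to right, is a 1,3-dipolar cycloaddition of a nitrile sulfide to an alkene. How high is the barrier of this step? Which number is meant when the kind of energy changes, and how far does that number move with the level of theory and with the medium?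

The plain electronic energy is the place to start. The setting, unless another is named: electronic energy, ωB97M-V/def2-TZVP//B3LYP-D3(BJ)/def2-SVP, the gas phase, with a barrier measured from the separated molecules. In that setting the step has a 9.5 kcal/mol barrier at ωB97M-V/def2-TZVP//B3LYP-D3(BJ)/def2-SVP in the gas phase, in electronic energy, above the separated molecules. Vibrational terms then enter one kind of energy at a time. The zero-point correction brings a 10.1 kcal/mol barrier at ωB97M-V/def2-TZVP//B3LYP-D3(BJ)/def2-SVP in the gas phase, in electronic energy with zero-point energy, above the separated molecules. Enthalpy brings a 9.9 kcal/mol barrier at ωB97M-V/def2-TZVP//B3LYP-D3(BJ)/def2-SVP in the gas phase, in enthalpy, above the separated molecules. The free energy brings a 22.2 kcal/mol barrier at ωB97M-V/def2-TZVP//B3LYP-D3(BJ)/def2-SVP in the gas phase, in free energy (harmonic, 1 atm), above the separated molecules. The barrier, counted from the separated molecules, rises by 12.7 kcal/mol when free energy (harmonic, 1 atm) takes the place of electronic energy at B3LYP-D3(BJ)/def2-SVP in the gas phase. The other standard state gives a 20.3 kcal/mol barrier at ωB97M-V/def2-TZVP//B3LYP-D3(BJ)/def2-SVP in the gas phase, in free energy (harmonic, 1 M), above the separated molecules. The treatment of low modes after Grimme places each vibration's entropy between that of a harmonic oscillator and that of a free rotor, closer to the rotor the softer the vibration, and leaves zero-point energy and enthalpy harmonic. That treatment gives a 23.4 kcal/mol barrier at ωB97M-V/def2-TZVP//B3LYP-D3(BJ)/def2-SVP in the gas phase, in free energy (low modes after Grimme, 1 atm), above the separated molecules. In the other standard state it gives a 21.5 kcal/mol barrier at ωB97M-V/def2-TZVP//B3LYP-D3(BJ)/def2-SVP in the gas phase, in free energy (low modes after Grimme, 1 M), above the separated molecules.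

The geometries now stay fixed while the method changes. With the saddle point and the minima on both sides kept as optimised at B3LYP-D3(BJ)/def2-SVP, the barrier in electronic energy above the separated molecules in the gas phase comes to 3.7 kcal/mol at B3LYP-D3(BJ)/def2-SVP, 14.0 kcal/mol at B3LYP/6-31G(d), 3.5 kcal/mol at PBE0-D3(BJ)/def2-SVP, 11.2 kcal/mol at ωB97X-D/def2-TZVP and 9.5 kcal/mol at ωB97M-V/def2-TZVP. Each of these values can also be read against the level that produced the geometries. With B3LYP-D3(BJ)/def2-SVP as the reference, B3LYP/6-31G(d)//B3LYP-D3(BJ)/def2-SVP gives a barrier, counted from the separated molecules, that is 10.3 kcal/mol higher, in electronic energy in the gas phase. A second comparison runs the same way: with B3LYP-D3(BJ)/def2-SVP as the reference, ωB97X-D/def2-TZVP//B3LYP-D3(BJ)/def2-SVP gives a barrier, counted from the separated molecules, that is 7.5 kcal/mol higher, in electronic energy in the gas phase. For a third method, with B3LYP-D3(BJ)/def2-SVP as the reference, PBE0-D3(BJ)/def2-SVP//B3LYP-D3(BJ)/def2-SVP moves the barrier, counted from the separated molecules, by no more than 0.2 kcal/mol, in electronic energy in the gas phase: the two values count as about the same.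

The medium is the last variable, with two continuum models for each of two solvents. Going from the gas phase to a conductor-like polarizable continuum model of acetonitrile at B3LYP-D3(BJ)/def2-SVP, in electronic energy, raises the barrier, counted from the separated molecules, by 1.8 kcal/mol, and going from the gas phase to the SMD (solvation model based on density) continuum model of acetonitrile at B3LYP-D3(BJ)/def2-SVP, in electronic energy, raises the barrier, counted from the separated molecules, by 2.0 kcal/mol. A second solvent comes next. Going from the gas phase to a conductor-like polarizable continuum model of toluene at B3LYP-D3(BJ)/def2-SVP, in electronic energy, moves the barrier, counted from the separated molecules, by 1.0 kcal/mol: the two values count as about the same, and going from the gas phase to the SMD (solvation model based on density) continuum model of toluene at B3LYP-D3(BJ)/def2-SVP, in electronic energy, raises the barrier, counted from the separated molecules, by 2.0 kcal/mol.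

There remains the question of where the step leads. The step shows a -41.0 kcal/mol reaction energy at ωB97M-V/def2-TZVP//B3LYP-D3(BJ)/def2-SVP in the gas phase, in electronic energy, between the minima at the two ends of the path. The calculation gives a -30.9 kcal/mol reaction energy at B3LYP-D3(BJ)/def2-SVP in the gas phase, in electronic energy, between the minima at the two ends of the path.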